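`CC(C)[C@@H]1[C@@H](C)[C@@H:4]2[N:6]=[N:9][C@H:5]1[CH:7]=[N:2]2`

I start with the drawing. C4 carries one hydrogen, N6 and N2. Its neighbour in the ring carries a methyl group. C5 carries one hydrogen, N9 and C7. Its neighbour in the ring carries an isopropyl group. N6 and N9 are joined by a double bond, and they bridge C4 and C5. C7 and N2 are joined by a double bond, and N2 closes back to C4. The two carbons with the alkyl groups link C4 to C5 on the other side.

Here is the step as drawn: `CC(C)[C@@H]1[C@@H](C)[C@@H:4]2[N:6]=[N:9][C@H:5]1[CH:7]=[N:2]2>>CC(C)[C@@H]1[C@@H](C)[CH:4]=[N:2][CH:7]=[CH:5]1.[N:9]#[N:6]`.

The step drawn here, read from left to right, is a retro-Diels-Alder loss of dinitrogen from the bridged adduct of an azine and an alkene or allene.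

I read the changes off the two sides. C5-N9 and N6-C4 break. N9-N6 rises to a triple bond. C5-C7 rises to a double bond. C4-N2 rises to a double bond. N2-C7 drops to a single bond. The product holds a six-membered ring. I commit to that bookkeeping.

I want the expectations down before any number. The forecaster reasoned that the triple bond and the new conjugation should far outweigh the two broken single bonds. It expected a barrier below that of a compound lacking a second bridge to take up the unsaturation. The forecaster argued that the lone pair on N2 should help C4 directly. C5 would get help only through C7. The forecaster inferred that N6-C4 would lengthen ahead of C5-N9. A strongly downhill step should lean to the reactant side. The forecaster judged that the need to break two bonds at once would keep the transition state central. The forecaster concluded that no intermediate could form once both bonds were loosening, and that the path would run in a single stage.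

Now the calculation. The setting, unless another is named: electronic energy, B3LYP-D3(BJ)/def2-SVP, the gas phase, with a barrier measured from the minimum at the reactant end of the path. The bond orders are of Wiberg's kind, in the IAO basis and the charges are IAO charges.

I fix on C5-N9 and N6-C4. At 1% of the stretch of the path in which the bonds change, the electronic energy at B3LYP-D3(BJ)/def2-SVP in the gas phase is 1.4 kcal/mol above the minimum at the reactant end of the path, with C5-N9 at 1.57 Å (bond order 0.88), N6-C4 at 1.56 Å (0.89).

Where does the transition state lie? The transition state comes at 27% of the stretch of the path in which the bonds change. The blind forecast that the transition state would be central does not hold: judged by how far the bond changes have come, the transition state is early.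

How high is the barrier? The calculation gives an 11.7 kcal/mol barrier in electronic energy above the minimum at the reactant end of the path at ωB97M-V/def2-TZVP//B3LYP-D3(BJ)/def2-SVP in the gas phase. Beside it stands an 8.4 kcal/mol barrier in electronic energy above the minimum at the reactant end of the path at B3LYP-D3(BJ)/def2-SVP in the gas phase. The blind forecast of 26.0 kcal/mol for the barrier in electronic energy above the minimum at the reactant end of the path at B3LYP-D3(BJ)/def2-SVP in the gas phase came out 17.6 kcal/mol too high.

And the two breaking bonds, do they change together or one after the other? C5-N9 and N6-C4 are about equally far along at the transition state. C5-N9 is half changed at 32% of the stretch of the path in which the bonds change. N6-C4 is half changed at 35% of that stretch. As for the sequence, the blind forecast that N6-C4 would change before C5-N9 along the path stays open: the calculation does not settle it. On the shape of the path, the forecast that the path would run in one stage holds: along the path the bonds change in one stage.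

I stay with C5-N9 and N6-C4 for one more point. At 96% of the stretch of the path in which the bonds change, the electronic energy at B3LYP-D3(BJ)/def2-SVP in the gas phase is 18.6 kcal/mol below the minimum at the reactant end of the path, with C5-N9 at 2.56 Å (bond order 0.05), N6-C4 at 2.47 Å (0.06).

The point at 96% of that stretch is not the path's end: its energy stands 13.1 kcal/mol above the minimum at the product end of the path. The whole step has a reaction energy of -31.7 kcal/mol in electronic energy between the minima at the two ends of the path at B3LYP-D3(BJ)/def2-SVP in the gas phase.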